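Student: When acetic acid and the vinyl aminooxy compound swap oxygens through a ring, where along the path do the bonds change, and how high is the climb?

Start with what the drawings show. The acid is `C[C:7](O)=[O:5]`. Its carbon C7 carries a methyl group, a hydroxyl group and the doubly bonded oxygen O5. The partner is `C=[CH:8][O:9]N`. Its carbon C8 is one end of a vinyl double bond and is joined to O9, and O9 in turn carries an amino group. The product is `C=[CH:8][O:5][C:7](C)(O)[O:9]N`. Comparing the two sides, C7-O9 forms, O5-C8 forms, and C8-O9 breaks. The double bond C7-O5 drops to a single bond. The four reacting atoms, C7, O5, C8 and O9, make up a ring of four at the transition state, and in the product C7 has four single bonds: to the methyl group, to the hydroxyl group, to O5 and to O9.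

What would one expect from these structures alone? The forecaster reasoned that exchanging one oxygen for another at a trigonal vinyl carbon should be costly, since such a carbon could not easily take on an extra partner. It reasoned further that a carbonyl carbon already bearing a hydroxyl group should be a muted electrophile, and that the product should lie above the free acid. The forecaster expected a high barrier for those reasons, and it expected a late transition state. The forecaster thought that O9 would begin to attack C7 at the outset and that this would push O5 toward C8. It reasoned that C8 would not release O9 until the incoming oxygen was close, so that O5-C8 would change before C8-O9. The forecaster expected the path to run in two stages for that reason, with the bond breaking gathered beyond the saddle point.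

Now follow the computed path itself. Two conventions come in at this point: unless something else is named, an energy here is an electronic energy at B3LYP-D3(BJ)/def2-SVP in the gas phase, and a barrier is counted from the complex of the two partners. Also, the charges are IAO charges and the bond orders are of Wiberg's kind, in the IAO basis.

Look at the ring near the reactant end of the stretch, at the two contacts that are to become bonds and at the bond from the vinyl carbon to its oxygen: 1% into the stretch of the path in which the bonds change, the electronic energy at B3LYP-D3(BJ)/def2-SVP in the gas phase stands at 22.9 kcal/mol above the complex of the two partners; C7-O9 is 2.18 Å long (bond order 0.06), O5-C8 is 2.34 Å long (0.03), C8-O9 is 1.38 Å long (1.01).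

The next thing to ask about is the top of the path. The calculation finds a barrier of 68.2 kcal/mol in electronic energy above the complex of the two partners at B3LYP-D3(BJ)/def2-SVP in the gas phase. On the same geometries, the second method gives a barrier of 67.7 kcal/mol in electronic energy above the complex of the two partners at ωB97M-V/def2-TZVP//B3LYP-D3(BJ)/def2-SVP in the gas phase. On the height, the blind forecast of 48.0 kcal/mol for the barrier in electronic energy above the complex of the two partners at B3LYP-D3(BJ)/def2-SVP in the gas phase was 20.2 kcal/mol too low.

Where on the stretch does that top lie? The transition state lies at 50% of the stretch of the path in which the bonds change. As to its position, the blind forecast that the transition state would be late does not hold: judged by how far the bond changes have come, the transition state is central.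

What about the two bonds at C8? O5-C8 is half changed at 52% of the stretch of the path in which the bonds change, and C8-O9 is half changed at 52% of that stretch. Concerning the sequence, the blind forecast that O5-C8 would change before C8-O9 along the path does not hold: along the path O5-C8 and C8-O9 change together. The forecast that the path would run in two stages does not hold: along the path the bonds change in one stage.

Finally, go to the product side and look at the same three distances again, now with O9 bound to C7 in the drawing and O5 bound to the vinyl carbon: 77% into the stretch of the path in which the bonds change, the electronic energy at B3LYP-D3(BJ)/def2-SVP in the gas phase stands at 46.2 kcal/mol above the complex of the two partners; C7-O9 is 1.52 Å long (bond order 0.78), O5-C8 is 1.49 Å long (0.89), C8-O9 is 1.95 Å long (0.19).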